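What sits on the reacting atoms, before anything is computed? The step as drawn is `CC[N:2]=[N+:4]=[N-:9].CC(C)/[CH:7]=[CH:3]/C>>CC[N:2]1[N:4]=[N:9][C@H:7](C(C)C)[C@H:3]1C`. N2 carries the ethyl group and stands at one end of a chain of three nitrogens; N4 in the middle has a formal positive charge and N9 at the other end a formal negative one. In the other molecule, C3 and C7 are joined by a double bond, C3 bears a methyl group, C7 bears an isopropyl group, and each holds one hydrogen. As drawn, from left to right, this step is a 1,3-dipolar cycloaddition of an azide to an alkene.

What has to change can be read from the two sides. Two bonds form, N2-C3 and N9-C7. C3-C7 drops to a single bond, and so does N2-N4. The product holds N2, N4, N9, C7 and C3 in a ring of five atoms, with the ethyl group on N2, the methyl group on C3 and the isopropyl group on C7.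

All of that needs no calculation. The height of the climb does, and a sceptic has to ask at once: a height according to which level? The saddle point and the minima on both sides were optimised at B3LYP-D3(BJ)/def2-SVP. Every other level here is a single point on those geometries. Here the level is B3LYP-D3(BJ)/def2-SVP in the gas phase, energies are told in electronic energy and a barrier is measured from the separated molecules, save where something else is named.

How much does the barrier depend on the level? What does a new functional on the same basis set do to it? And what happens once functional and basis set both differ?

One level shares its basis set with the geometry's own level. Set against B3LYP-D3(BJ)/def2-SVP, PBE0-D3(BJ)/def2-SVP//B3LYP-D3(BJ)/def2-SVP moves the barrier, counted from the separated molecules, by 0.2 kcal/mol: the two values count as about the same; both barriers are in electronic energy in the gas phase. The next level has another functional and another basis set. Set against B3LYP-D3(BJ)/def2-SVP, ωB97M-V/def2-TZVP//B3LYP-D3(BJ)/def2-SVP raises the barrier, counted from the separated molecules, by 6.7 kcal/mol; both barriers are in electronic energy in the gas phase. The last level has its own functional and its own basis set as well, and the same question goes to it. Set against B3LYP-D3(BJ)/def2-SVP, ωB97X-D/6-311+G(d,p)//B3LYP-D3(BJ)/def2-SVP raises the barrier, counted from the separated molecules, by 5.6 kcal/mol; both barriers are in electronic energy in the gas phase.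

A shift alone still leaves nothing to quote as a barrier. What value does each level give for this saddle point? On the geometries optimised at B3LYP-D3(BJ)/def2-SVP, the saddle point's and those of the minima on both sides, the barrier in electronic energy above the separated molecules in the gas phase comes to 14.9 kcal/mol at B3LYP-D3(BJ)/def2-SVP, 15.1 kcal/mol at PBE0-D3(BJ)/def2-SVP, 21.6 kcal/mol at ωB97M-V/def2-TZVP and 20.5 kcal/mol at ωB97X-D/6-311+G(d,p).

How do the two sides of the step lie against each other at these four levels? The geometry's own level comes to a reaction energy of -30.1 kcal/mol in electronic energy between the separate, relaxed molecules of the two sides at B3LYP-D3(BJ)/def2-SVP in the gas phase. The second level yields a reaction energy of -37.6 kcal/mol in electronic energy between the separate, relaxed molecules of the two sides at PBE0-D3(BJ)/def2-SVP//B3LYP-D3(BJ)/def2-SVP in the gas phase. The third has a reaction energy of -32.9 kcal/mol in electronic energy between the separate, relaxed molecules of the two sides at ωB97M-V/def2-TZVP//B3LYP-D3(BJ)/def2-SVP in the gas phase. The fourth ends on a reaction energy of -34.0 kcal/mol in electronic energy between the separate, relaxed molecules of the two sides at ωB97X-D/6-311+G(d,p)//B3LYP-D3(BJ)/def2-SVP in the gas phase.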